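`C[C:1]1(C)[O:5][CH:4]=[C:9]1c1ccc([N+](=O)[O-])cc1>>C[C:1](C)=[C:9](c1ccc([N+](=O)[O-])cc1)[CH:4]=[O:5]`

`CCC(=O)[C:9]1=[CH:4][O:5][C:1]1(C)C>>CCC(=O)[C:9]([CH:4]=[O:5])=[C:1](C)C`

Taken from left to right as drawn, the one reaction is a four-electron ring opening of a 2H-oxete and so is the other.

The 4-nitrophenyl member and the propanoyl member share one core. On the left-hand side of each stands a four-membered ring of three carbon atoms and one oxygen atom. Within that ring, O5 joins C1 to C4, C9 stands between C4 and C1, and a double bond links C4 and C9; C1 bears two methyl groups and C4 one hydrogen. On the right-hand side of each stands an open chain: C4 and O5 form an aldehyde group attached to C9, and C1 and C9 are the two carbons of an alkene. The change of bonds is the same in both reactions. O5-C1 breaks, and the ring is gone. O5-C4 rises to a double bond, C9-C1 rises to a double bond, and C4-C9 drops to a single bond. The two members differ in one group, and it stands directly on C9, an atom whose bonds change, on both sides of each reaction. In the 4-nitrophenyl member, C9 carries a benzene ring through one ring carbon, and the nitro group stands further off, on the para carbon of that ring. In the propanoyl member, C9 carries a carbonyl carbon, which in turn bears an ethyl group.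

A difference of 1.0 kcal/mol or less is too close to call; above that, the lower reaction energy is the more negative or less positive one; the four numbers rest on the structures optimised at B3LYP-D3(BJ)/def2-SVP; one definition serves both members: right-hand side less left-hand side, taken between the reactant and the product, each at its lowest located minimum; what is compared throughout is the electronic reaction energy in the gas phase.

For the reaction energy at M06-2X/def2-TZVP the calculation returns -15.2 kcal/mol for the 4-nitrophenyl member and -13.4 kcal/mol for the propanoyl member; the 4-nitrophenyl member's reaction energy is the lower of the two, by 1.8 kcal/mol.

The 4-nitrophenyl member's reaction energy at ωB97M-V/def2-TZVP amounts to -15.5 kcal/mol, the propanoyl member's to -12.9 kcal/mol; the 4-nitrophenyl member's reaction energy is the lower of the two, by 2.6 kcal/mol.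

The difference, the propanoyl member's reaction energy less the 4-nitrophenyl member's, is itself a reaction energy: that of a formal exchange, the propanoyl member's reaction run forwards and the 4-nitrophenyl member's run backwards.

From M06-2X/def2-TZVP to ωB97M-V/def2-TZVP, -0.3 kcal/mol is the shift of the 4-nitrophenyl member's reaction energy and +0.5 kcal/mol that of the propanoyl member's; that takes the difference from +1.8 kcal/mol to +2.6 kcal/mol: a change of 0.8 kcal/mol.

Within the class (368 counted pairs from 264 reactions), the median shift of a reaction energy is 0.3 kcal/mol in size, the median change of a difference 0.4 kcal/mol; eight in ten differences change by 0.8 kcal/mol or less; ranking is possible at M06-2X/def2-TZVP for 296 pairs: at ωB97M-V/def2-TZVP the ranking comes out the same in 280, opposite in none, too close to call in 16; this pair is part of that count.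

For one more pair from the class, the difference at M06-2X/def2-TZVP serves as the estimate at ωB97M-V/def2-TZVP, to within 0.8 kcal/mol eight times out of ten; the ranking is kept in 280 of 296 ranked pairs; single reaction energies are shifted no more than differences in this class: 0.3 kcal/mol against 0.4 kcal/mol in the median; agreement between the two settings is counted; the accuracy of either level is a separate matter.

Held against that rule, this pair's difference changes by 0.8 kcal/mol, within the rule's 0.8 kcal/mol; the ranking is the same both times: the 4-nitrophenyl member lies lower at M06-2X/def2-TZVP and at ωB97M-V/def2-TZVP.

How often such an estimate holds was counted on some computed cases of the class; for further cases it may hold less often.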